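`COCO[C:7](=[O:5])[N:9](C)[Si:4](C)(C)C`

Start with what you can read off the drawing. N9 carries a methyl group and Si4, and Si4 in turn carries three methyl groups. C7 is bonded to N9, holds O5 by a double bond, and bears a methoxymethoxy group as its third neighbour. So N9 and O5 are both neighbours of C7. Here is the step, with labels on the reacting atoms: `COCO[C:7](=[O:5])[N:9](C)[Si:4](C)(C)C>>COCO/[C:7]([O:5][Si:4](C)(C)C)=[N:9]\C`. The step drawn here, read from left to right, is a 1,3-shift of a silyl group from nitrogen to oxygen.

What changes between the two drawings? Si4-O5 forms and Si4-N9 breaks. N9-C7 rises to a double bond. C7-O5 drops to a single bond.

What would you expect from the structures alone? The forecaster pictured a transition state with Si4 held by N9 and O5 at once. It reasoned that silicon would accept that extra contact readily. It argued that Si4 could engage O5 before letting go of N9, and that the Si4-O5 bond would therefore lead the loss of Si4-N9 slightly. The forecaster expected the transition state to lie roughly midway, with the path running as one continuous stage. The forecaster argued that breaking Si4-N9 would add to the barrier. It reasoned that the hold of both atoms on silicon would keep the barrier down.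

Now walk the path from the reactant end. Energies are given in electronic energy at B3LYP-D3(BJ)/def2-SVP in the gas phase, unless something else is named, and a barrier is counted from the minimum at the reactant end of the path. By bond order is meant the Wiberg bond order in the IAO basis, by charge the IAO charge. Keep your eye on Si4-O5 and Si4-N9 here: at 1% of the stretch of the path in which the bonds change the electronic energy at B3LYP-D3(BJ)/def2-SVP in the gas phase is 10.2 kcal/mol above the minimum at the reactant end of the path, with Si4-O5 at 2.61 Å (bond order 0.05), Si4-N9 at 1.84 Å (0.72).

Where does the transition state lie? The transition state comes at 45% of the stretch of the path in which the bonds change. The blind forecast that the transition state would be central holds: judged by how far the bond changes have come at the transition state, 51% on average (under 40% early, over 60% late), the transition state is central; the per cent of the stretch says where it lies on the way, which is another measure.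

How high is the climb? The calculation finds a barrier in electronic energy above the minimum at the reactant end of the path at ωB97M-V/def2-TZVP//B3LYP-D3(BJ)/def2-SVP in the gas phase that comes to 21.6 kcal/mol. Beside it stands a barrier in electronic energy above the minimum at the reactant end of the path at B3LYP-D3(BJ)/def2-SVP in the gas phase that comes to 23.7 kcal/mol. The blind forecast of 22.0 kcal/mol for the barrier in electronic energy above the minimum at the reactant end of the path at B3LYP-D3(BJ)/def2-SVP in the gas phase came out 1.7 kcal/mol too low, which counts as a hit.

Do the two bonds change together or one after the other? Si4-O5 is half changed at 40% of the stretch of the path in which the bonds change, and Si4-N9 is half changed at 49% of that stretch. The blind forecast that Si4-O5 would change before Si4-N9 along the path has the numbers leaning in its favour: they put Si4-O5 ahead, though not by enough on every measure for a firm call. On the shape of the path, the forecast that the path would run in one stage holds: along the path the bonds change in one stage.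

Return to Si4-O5 and Si4-N9 now: at 99% of the stretch of the path in which the bonds change the electronic energy at B3LYP-D3(BJ)/def2-SVP in the gas phase is 14.3 kcal/mol above the minimum at the reactant end of the path, with Si4-O5 at 1.76 Å (bond order 0.65), Si4-N9 at 2.68 Å (0.07). The point at 99% of that stretch is not the path's end: its energy stands 3.0 kcal/mol above the minimum at the product end of the path. The step has an 11.3 kcal/mol reaction energy in electronic energy between the minima at the two ends of the path at B3LYP-D3(BJ)/def2-SVP in the gas phase.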